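`Br[c:4]1o[cH:3][cH:8][cH:5]1.Clc1ccccc1[CH:9]=[O:1]`

Structures first. C4 carries the bromine and sits beside the ring oxygen of the furan. C3 lies on the other side of that oxygen and carries a hydrogen. C9 is the aldehyde carbon, and the aryl ring on it has a chlorine in the ortho position. O1 is the aldehyde oxygen. Here is the step as drawn: `Br[c:4]1o[cH:3][cH:8][cH:5]1.Clc1ccccc1[CH:9]=[O:1]>>Clc1ccccc1[C@@H:9]1[C@@:4]2(Br)O[C@H:3]([CH:8]=[CH:5]2)[O:1]1`. As drawn, from left to right, this step is a hetero-Diels-Alder reaction of a diene with a heterodienophile. Two bonds form, C4-C9 and C3-O1. C9-O1 drops to a single bond. C5-C8 rises to a double bond. The transition state is endo, and its reacting atoms form a ring of six.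

From the structures one would expect a reluctant step. The forecaster reasoned that the furan must give up its ring stabilisation. It reasoned that a carbonyl double bond should be a poor partner without activation. It thought the bromine on C4 and the ortho chlorine should hinder the approach. The forecaster reasoned that the cost of the bridged product and the lost ring stabilisation should nearly cancel the gain from trading pi bonds for single bonds.

Now I need a number. The level is ωB97M-V/def2-TZVP//B3LYP-D3(BJ)/def2-SVP in the gas phase, the energies are given in electronic energy and a barrier is counted from the separated molecules, unless something else is named. The calculation gives a 23.6 kcal/mol barrier at ωB97M-V/def2-TZVP//B3LYP-D3(BJ)/def2-SVP in the gas phase, in electronic energy, above the separated molecules. The blind forecast of 32.0 kcal/mol for the barrier in electronic energy above the separated molecules at ωB97M-V/def2-TZVP//B3LYP-D3(BJ)/def2-SVP in the gas phase came out 8.4 kcal/mol too high.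

Next, the zero. The two partners also form a complex, and I can start the count there. Starting from it, I get a 28.6 kcal/mol barrier at ωB97M-V/def2-TZVP//B3LYP-D3(BJ)/def2-SVP in the gas phase, in electronic energy, above the complex of the two partners. Counted from the complex of the two partners the barrier in electronic energy at B3LYP-D3(BJ)/def2-SVP in the gas phase is 7.1 kcal/mol higher than counted from the separated molecules. One caution: in a basis of this size each partner borrows the other's basis functions once the two are close, which lowers the complex and the transition state by a few kcal/mol against the separated molecules (basis-set superposition).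

Now I keep the geometries and change the level. On the geometries optimised at B3LYP-D3(BJ)/def2-SVP, the saddle point's and those of the minima on both sides, the barrier in electronic energy above the separated molecules in the gas phase comes to 22.8 kcal/mol at B3LYP-D3(BJ)/def2-SVP, 31.5 kcal/mol at B3LYP/6-31G(d), 21.6 kcal/mol at B3LYP-D3(BJ)/6-31G(d), 21.7 kcal/mol at M06-2X/6-31G(d) and 23.6 kcal/mol at ωB97M-V/def2-TZVP. I take the shifts one at a time. With B3LYP-D3(BJ)/def2-SVP as the reference, B3LYP/6-31G(d)//B3LYP-D3(BJ)/def2-SVP gives a barrier, counted from the separated molecules, that is 8.7 kcal/mol higher, in electronic energy in the gas phase. Next, with B3LYP-D3(BJ)/def2-SVP as the reference, B3LYP-D3(BJ)/6-31G(d)//B3LYP-D3(BJ)/def2-SVP gives a barrier, counted from the separated molecules, that is 1.2 kcal/mol lower, in electronic energy in the gas phase. Then, with B3LYP-D3(BJ)/def2-SVP as the reference, M06-2X/6-31G(d)//B3LYP-D3(BJ)/def2-SVP gives a barrier, counted from the separated molecules, that is 1.1 kcal/mol lower, in electronic energy in the gas phase.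

Where does the step lead? The blind forecast of -3.0 kcal/mol for the reaction energy in electronic energy between the separate, relaxed molecules of the two sides at ωB97M-V/def2-TZVP//B3LYP-D3(BJ)/def2-SVP in the gas phase came out 4.2 kcal/mol too low. The step has a reaction energy of 1.2 kcal/mol at ωB97M-V/def2-TZVP//B3LYP-D3(BJ)/def2-SVP in the gas phase, in electronic energy, between the separate, relaxed molecules of the two sides. The path has a reaction energy of 6.2 kcal/mol at ωB97M-V/def2-TZVP//B3LYP-D3(BJ)/def2-SVP in the gas phase, in electronic energy, between the minima at the two ends of the path. The geometry's own level gives a reaction energy of 13.7 kcal/mol at B3LYP-D3(BJ)/def2-SVP in the gas phase, in electronic energy, between the minima at the two ends of the path.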